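Trace the step `C[N-:4][N+:1]#[C:9]C(F)(F)F.FC(F)[C:6]#[CH:7]>>C[n:4]1[n:1][c:9](C(F)(F)F)[c:6](C(F)F)[cH:7]1` from its reactant end to its product end, and state where the transition state lies and how high the barrier stands.

The reactant `C[N-:4][N+:1]#[C:9]C(F)(F)F` carries a trifluoromethyl group on C9 and a methyl group on N4. C9 is triply bonded to N1, which bears the positive formal charge, and N1 is joined to N4, which bears the negative one. N1 carries no substituent of its own and stands between C9 and N4. In the partner `FC(F)[C:6]#[CH:7]`, C6 carries a difluoromethyl group, C7 carries a hydrogen atom, and a triple bond joins the two carbons.

The labels fix which atoms link up: C9 bonds to C6 and N4 bonds to C7, so two bonds form. Each of them joins one end of the chain C9, N1, N4 to one end of the triple bond C6-C7. Every atom of the two reactants reappears in the product `C[n:4]1[cH:7][c:6](C(F)F)[c:9](C(F)(F)F)[n:1]1`, which holds a five-membered ring. Its atoms run N4, N1, C9, C6, C7 around the ring. The trifluoromethyl group stays on C9, the difluoromethyl group stays on C6, and the methyl group stays on N4, so the two fluorinated groups stand on adjacent ring carbons. C7 keeps its hydrogen atom and is now bonded to N4. C9-N1 and C6-C7 are drawn triple on the left and as ring bonds on the right.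

As drawn, from left to right, this step is a 1,3-dipolar cycloaddition of a nitrile imine to an alkyne.

Throughout, bond orders are Wiberg bond orders in the IAO basis. For the energies, unless the sentence names something else, read every energy as electronic energy at B3LYP-D3(BJ)/def2-SVP in the gas phase and every barrier as measured from the complex of the two partners.

What remains open is read along the path. Where does the transition state lie? The transition state lies at 22% of the stretch of the path in which the bonds change. The bonds to look at there are C9-C6 and N4-C7. The point at 22% of the stretch of the path in which the bonds change has an electronic energy at B3LYP-D3(BJ)/def2-SVP in the gas phase of 7.5 kcal/mol above the complex of the two partners, with 2.37 Å for C9-C6 (bond order 0.20), 2.42 Å for N4-C7 (0.19).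

How high is the barrier? The calculation gives a barrier of 7.5 kcal/mol at B3LYP-D3(BJ)/def2-SVP in the gas phase, in electronic energy, above the complex of the two partners, and beside it stands a barrier of 9.4 kcal/mol at ωB97M-V/def2-TZVP//B3LYP-D3(BJ)/def2-SVP in the gas phase, in electronic energy, above the complex of the two partners.

How far through their change in bond order do the forming bonds stand at the transition state? At the transition state the two forming bonds stand, on average, at 15% of their change in bond order; under 40% counts as early and over 60% as late, so it is early; the per cent of the stretch measures something else, the place on the way. The path has a single stage.

Then the pairs to read are again C9 with C6 and N4 with C7. The point at 99% of the stretch of the path in which the bonds change has an electronic energy at B3LYP-D3(BJ)/def2-SVP in the gas phase of 91.5 kcal/mol below the complex of the two partners, with 1.48 Å for C9-C6 (bond order 1.23), 1.40 Å for N4-C7 (1.23). The path goes on beyond the point at 99% of that stretch: the energy there is still 24.1 kcal/mol above the minimum at the product end of the path. The calculation finds a reaction energy of -115.6 kcal/mol at B3LYP-D3(BJ)/def2-SVP in the gas phase, in electronic energy, between the minima at the two ends of the path.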